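Notes to self on this step: `[C:1](CN(CCCOc1cc2oc(ccc2cc1)=O)Cc1ccc(F)c(F)c1)#[CH:3].c1(F)ccc(C[N:8]=[N+:2]=[N-:4])cc1>>O=c1oc2c(cc1)ccc(OCCCN(C[c:1]1[n:4][n:2][n:8](Cc3ccc(F)cc3)[cH:3]1)Cc1ccc(F)c(F)c1)c2`

First thing, the forecaster thought the alkyne would be plain and unconjugated. The drawing shows a cycloaddition of an azide to a terminal alkyne that gives the 1,4-triazole. As drawn, C1 and C3 are the alkyne carbons of the substrate, with C3 the terminal one bearing hydrogen. C1 also bears the methylene arm that runs to the amine nitrogen. N8, N2 and N4 are the azide chain, and N8 carries the fluorobenzyl group's methylene. C3-N8 and C1-N4 are the two bonds that form, and in the product C1, C3, N8, N2 and N4 make up the triazole ring.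

The forecaster had the structures, the bonds that change, the method and what was asked, and no number. It reasoned that the amine on the propargylic methylene would withdraw only mildly. It thought that amine would lie too far from the reacting atoms to polarise the triple bond much. The forecaster assumed the benzyl group on the azide would act much like a simple alkyl group. It judged the ring fluorine to have almost no effect at N8. The forecaster judged the coumarin and the difluorobenzyl group to be spectators. From this the forecaster concluded that the barrier should resemble that of a simple alkyl azide with a simple terminal alkyne. It expected the cost of bending the azide and the alkyne to dominate that barrier. The forecaster expected attractive contacts between the two large partners to pull the barrier down slightly.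

The forecaster expected unequal lengths for the two new bonds. It reasoned that C1 carries the substituent and is more hindered, so C1-N4 should be the longer bond. It reasoned that C3 could approach N8 more closely, since N8 should carry the largest frontier orbital coefficient in the azide.

Now the calculation. A neural network potential named OrbMol v2 gave energies and geometries. The potential approximates ωB97M-V/def2-TZVPD. Geometries and energies both carry a correction from a small network taught on related steps at the potential's target DFT level. The scale is gas-phase electronic energy, from the separated molecules.

For this pair the computation finds an 11.6 kcal/mol barrier; the blind guess of 18.0 kcal/mol for the barrier proved 6.4 kcal/mol too high. Next in these notes comes a -82.8 kcal/mol reaction energy between the separate, relaxed molecules of the two sides. The path started from one starting conformer.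

On to the structures. Wiberg bond orders and charges are from GFN2-xTB. The substrate has given up electron density at the saddle point; the fluorobenzyl azide has taken up electron density at the transition state. The saddle point shows a bond order of 0.25 for C3-N8 in the transition structure and a bond order of 0.27 for C1-N4. The alkyne and azide units carry a bond order of 2.58 for C3-C1, a bond order of 1.47 for N8-N2 and a bond order of 2.07 for N2-N4.

The new triazole ring has a C3-N8 separation of 1.35 Å at the product end and C1-N4 at 1.36 Å at the end of the path. The optimised saddle point shows C3-N8 of length 2.14 Å at the saddle point, and the forecast of 2.08 Å for C3-N8 came out 0.06 Å too short. Beside it stands C1-N4 at 2.14 Å in the transition structure; the guess of 2.23 Å for C1-N4 turned out 0.09 Å too long.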